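Question: how high is the barrier for the methyl transfer `CC(C)(C)[S-:2].[CH3:6][F:7]>>CC(C)(C)[S:2][CH3:6].[F-:7]`, and how does the quoted figure depend on the kind of energy?

Start with the structures as drawn. The sulfur S2 of `CC(C)(C)[S-:2]` carries the formal negative charge and is bonded to a quaternary carbon that bears three methyl groups. The carbon C6 of `[CH3:6][F:7]` carries three hydrogens and the fluorine F7, and nothing else. The products are the thioether `[CH3:6][S:2]C(C)(C)C` and the free anion `[F-:7]`. So S2-C6 forms and C6-F7 breaks, and the negative charge passes from sulfur to fluorine.

From the structures the forecaster expected the leaving group to decide the height of the climb. The forecaster reasoned that the bond from carbon to fluorine is strong and that a small atom must take up a whole negative charge as it leaves. It reasoned that a polarizable sulfur nucleophile could not make up for this. The forecaster also thought that the polar medium would stabilise the separated thiolate, so the barrier should be pushed up further. For the reaction energy the forecaster argued that the exchange of bonds alone would be unfavourable, but that the medium would stabilise the small anion over the thiolate, so the step was expected to release energy.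

A convention is needed at this point: barriers are counted from the separated molecules; the geometries were optimised in that medium too; unless something else is named they are given in electronic energy, in a conductor-like polarizable continuum model of acetonitrile, at ωB97M-V/def2-TZVP//B3LYP-D3(BJ)/ma-def2-SVP (with p functions on hydrogen). On that footing the saddle point has a barrier in electronic energy above the separated molecules at ωB97M-V/def2-TZVP//B3LYP-D3(BJ)/ma-def2-SVP (with p functions on hydrogen) in a conductor-like polarizable continuum model of acetonitrile that comes to 21.1 kcal/mol. The blind forecast of 26.0 kcal/mol for the barrier in electronic energy above the separated molecules at ωB97M-V/def2-TZVP//B3LYP-D3(BJ)/ma-def2-SVP (with p functions on hydrogen) in a conductor-like polarizable continuum model of acetonitrile lies 4.9 kcal/mol over the calculated value. On the balance of the two sides, the blind forecast of -24.0 kcal/mol for the reaction energy in electronic energy between the separate, relaxed molecules of the two sides at ωB97M-V/def2-TZVP//B3LYP-D3(BJ)/ma-def2-SVP (with p functions on hydrogen) in a conductor-like polarizable continuum model of acetonitrile lies 12.0 kcal/mol under the calculated value.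

Now the same saddle point in the other kinds of energy. As a start, going from electronic energy to electronic energy with zero-point energy at B3LYP-D3(BJ)/ma-def2-SVP (with p functions on hydrogen) in a conductor-like polarizable continuum model of acetonitrile moves the barrier, counted from the separated molecules, by 0.5 kcal/mol, which counts as about the same. Going from electronic energy to enthalpy at B3LYP-D3(BJ)/ma-def2-SVP (with p functions on hydrogen) in a conductor-like polarizable continuum model of acetonitrile moves the barrier, counted from the separated molecules, by 0.4 kcal/mol, which counts as about the same. Then comes the harmonic free energy, where the calculation finds a barrier in free energy (harmonic, 1 atm) above the separated molecules at ωB97M-V/def2-TZVP//B3LYP-D3(BJ)/ma-def2-SVP (with p functions on hydrogen) in a conductor-like polarizable continuum model of acetonitrile that comes to 29.1 kcal/mol. With the other standard state the result is a barrier in free energy (harmonic, 1 M) above the separated molecules at ωB97M-V/def2-TZVP//B3LYP-D3(BJ)/ma-def2-SVP (with p functions on hydrogen) in a conductor-like polarizable continuum model of acetonitrile that comes to 27.2 kcal/mol.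

What remains is the handling of soft vibrations. In the treatment after Grimme the entropy of each vibration is placed between that of a harmonic oscillator and that of a free rotor, closer to the rotor the softer the vibration is, while zero-point energy and enthalpy stay harmonic. Treated in this way, the step shows a barrier in free energy (low modes after Grimme, 1 atm) above the separated molecules at ωB97M-V/def2-TZVP//B3LYP-D3(BJ)/ma-def2-SVP (with p functions on hydrogen) in a conductor-like polarizable continuum model of acetonitrile that comes to 29.9 kcal/mol.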